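Put `CC(C)[N:6]=[N+:2]=[N-:3]` beside `C[C:5](C)=[CH:1]OC(F)(F)F`: which end of the azide bonds to which end of the double bond?

Read the two molecules before anything else. In the azide you have a chain of three nitrogens. N6 carries the isopropyl group, N2 stands in the middle with the formal positive charge, and N3 is the terminal atom with the formal negative charge. In the alkene, C5 carries two methyl groups, while C1 carries one hydrogen and the trifluoromethoxy group. Two nitrogen ends and two carbon ends: how many pairings does that leave you? Two, and each has a name.

Here is the methyl-bearing carbon at substituted nitrogen path: `CC(C)[N:6]=[N+:2]=[N-:3].C[C:5](C)=[CH:1]OC(F)(F)F>>CC(C)[N:6]1[N:2]=[N:3][C@H:1](OC(F)(F)F)[C:5]1(C)C`. N6-C5 forms there, N3-C1 forms too, and C5-C1 and N6-N2 each drop to a single bond.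

Here is the methyl-bearing carbon at terminal nitrogen path: `CC(C)[N:6]=[N+:2]=[N-:3].C[C:5](C)=[CH:1]OC(F)(F)F>>CC(C)[N:6]1[N:2]=[N:3][C:5](C)(C)[C@@H:1]1OC(F)(F)F`. Now N6-C1 forms, N3-C5 forms, and C1-C5 and N6-N2 each drop to a single bond.

Each product is a ring of five atoms: three nitrogens and two carbons. The two rings differ in which carbon is bonded to N6.

Three things are open. How far has each path come at its transition state? How high is each barrier? And where do the two transition states part company?

One convention for what comes next: the charges are IAO charges and the bond orders are of Wiberg's kind, in the IAO basis, at B3LYP-D3(BJ)/def2-SVP.

Start with the position on the path. The transition state is early in both paths.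

Now look at the two carbons at that point. What charge does each one carry? Each time, take the carbon bound for N6 and then the carbon bound for N3. The calculation has 0.06 e on C5 at the transition state of the methyl-bearing carbon at substituted nitrogen path beside 0.01 e on C1. Its rival carries 0.05 e on C1 at the transition state of the methyl-bearing carbon at terminal nitrogen path beside 0.01 e on C5.

Now for the energies: here the level is ωB97M-V/def2-TZVP//B3LYP-D3(BJ)/def2-SVP in the gas phase, energies are told in electronic energy and a barrier is measured from the separated molecules, save where something else is named. How high is each barrier? From the methyl-bearing carbon at substituted nitrogen path to the methyl-bearing carbon at terminal nitrogen path the barrier in electronic energy above the separated molecules at ωB97M-V/def2-TZVP//B3LYP-D3(BJ)/def2-SVP in the gas phase goes down by 1.3 kcal/mol, from 22.9 kcal/mol to 21.6 kcal/mol. And the verdict on the two paths? The methyl-bearing carbon at terminal nitrogen path is favoured over the methyl-bearing carbon at substituted nitrogen path, of the paths computed.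

What sets the two transition states apart? Begin with the two new bonds of one path, and ask where they stand against each other. N3-C1 and N6-C5 are about equally far along at the transition state of the methyl-bearing carbon at substituted nitrogen path. Several other measures can be laid side by side, and here is what you get: the two paths are about the same in the mean share of their change in bond order that the two forming bonds have made, the charge on N6, the charge on N3 and the synchronicity, all at the transition state.

Now the end points of the two paths, the two rings you met at the start. The reaction energy in electronic energy between the separate, relaxed molecules of the two sides at ωB97M-V/def2-TZVP//B3LYP-D3(BJ)/def2-SVP in the gas phase on the methyl-bearing carbon at terminal nitrogen path, -35.7 kcal/mol, is lower than that on the methyl-bearing carbon at substituted nitrogen path, -29.9 kcal/mol.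

One more pair of barriers stands beside the gap you have already seen, and you can weigh the two yourself: the barrier in electronic energy above the separated molecules at B3LYP-D3(BJ)/def2-SVP in the gas phase on the methyl-bearing carbon at terminal nitrogen path, 14.7 kcal/mol, is lower than that on the methyl-bearing carbon at substituted nitrogen path, 16.7 kcal/mol.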